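`[N-:1]=[N+:6]=[O:7].O=C(OCc1ccccc1)[CH:3]=[CH2:9]`

Five atoms make up the ring in which everything here happens: N1, N6 and O7 from one partner, C3 and C9 from the other. Nothing beyond that ring is taken on trust in what follows. The three-atom partner is `[N-:1]=[N+:6]=[O:7]`, a chain with N1 at one end, O7 at the other and N6 between them. The other partner is `O=C(OCc1ccccc1)[CH:3]=[CH2:9]`, a benzyl ester whose carbonyl carbon is attached to C3; C3 is drawn with a double bond to the methylene end C9. The product is `O=C(OCc1ccccc1)[C@H:3]1[N:1]=[N:6][O:7][CH2:9]1`, and the reacting atoms are all found again in its ring.

What has to change, read from the drawings alone? O7-C9 forms. N1-C3 forms. C9-C3 drops to a single bond, and so does O7-N6. The ester group and the benzyl group are drawn the same on both sides of the arrow. The transition state has the ester carbonyl group s-cis to the C9-C3 double bond, with the reacting atoms in a ring of five.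

That is all the drawings settle. Three questions stay open. How high is the climb? Where on the path does the top lie? And where do the two new bonds stand at each end of the stretch in which they change?

Before any figure can be read, its meaning has to be fixed. For the bonds, bond orders are Wiberg bond orders in the IAO basis and charges are IAO charges. For the energies, energies are given in electronic energy at B3LYP-D3(BJ)/def2-SVP in the gas phase, unless something else is named, and a barrier is counted from the complex of the two partners.

Start at the reactant end and look at the two gaps that have to close, from O7 to C9 and from N1 to C3. What are the distances there, and what does the energy already stand at? In the calculation, 2% into the stretch of the path in which the bonds change, the electronic energy at B3LYP-D3(BJ)/def2-SVP in the gas phase stands at 13.7 kcal/mol above the complex of the two partners; O7-C9 is 2.41 Å long (bond order 0.06), N1-C3 is 2.52 Å long (0.04).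

Next, the shape of the path as a whole. Is there any stop between the two ends? According to the computed path, the path has a single stage.

Then the top. A sceptic wants its place stated on the same scale as the points of the path, and on that scale the transition state comes at 50% of the stretch of the path in which the bonds change. Asked in another way, by the bonds themselves, judged by how far the bond changes have come, the transition state is central.

How do the two new bonds compare in their progress? For one of them, O7-C9 is half changed at 55% of the stretch of the path in which the bonds change. For its companion, N1-C3 is half changed at 55% of that stretch.

Now go to the product end and look at the same two contacts again, this time as bonds of the ring. What lengths and bond orders have they reached, and where does the energy stand? Here 98% into the stretch of the path in which the bonds change, the electronic energy at B3LYP-D3(BJ)/def2-SVP in the gas phase stands at 5.9 kcal/mol above the complex of the two partners; O7-C9 is 1.52 Å long (bond order 0.87), N1-C3 is 1.60 Å long (0.89).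

That leaves the height of the climb. The path's own top corresponds to a barrier of 29.1 kcal/mol in electronic energy above the complex of the two partners at B3LYP-D3(BJ)/def2-SVP in the gas phase. One figure from one method is thin ground for a sceptic, and a second energy on the same geometries yields a barrier of 32.6 kcal/mol in electronic energy above the complex of the two partners at ωB97M-V/def2-TZVP//B3LYP-D3(BJ)/def2-SVP in the gas phase.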